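`C[C:3]#[N+:6][C-:1](c1ccc(F)cc1)[CH:4]=[C:5](C)[CH3:10]`

H10-C3 has to form and H10-C10 has to break in this step: `C[C:3]#[N+:6][C-:1](c1ccc(F)cc1)[CH:4]=[C:5](C)[CH3:10]>>C/[CH:3]=[N:6]/[C:1](c1ccc(F)cc1)=[CH:4]\[C:5](C)=[CH2:10]`. As drawn, from left to right, this step is a [1,6] shift of hydrogen from a methyl group, cis to the dipole on the far carbon of the vinyl group, to the nitrile carbon of a C-vinyl nitrile ylide, giving a 2-azatriene.

H10 starts on C10, one of the two methyl groups on C5, and ends on C3, the carbon that carries the remaining methyl group of the ylide and is drawn with a triple bond to N6. C1 bears the fluorophenyl ring and the formal minus charge, N6 bears the formal plus charge, and the product as drawn has no formal charges. The double bonds have to be redrawn as well: C10-C5 rises to a double bond, C4-C1 rises to a double bond, C3-N6 drops from a triple to a double bond, and C5-C4 drops to a single bond.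

The saddle point and the minima on both sides were optimised at B3LYP-D3(BJ)/def2-SVP; the other levels here are single points on those geometries. How high is the barrier to carrying H10 across to C3? And how far does that number differ from one level to the next? Here the level is B3LYP-D3(BJ)/def2-SVP in the gas phase, energies are told in electronic energy and a barrier is measured from the reactant at its lowest located minimum, save where something else is named.

Start with the dispersion term in the geometry's own level. At B3LYP-D3(BJ)/def2-SVP, in electronic energy, the D3(BJ) dispersion term moves the barrier, counted from the reactant at its lowest located minimum, by 0.5 kcal/mol: the two values count as about the same. Then comes a swap of basis set. Set against B3LYP-D3(BJ)/def2-SVP, B3LYP/6-31G(d)//B3LYP-D3(BJ)/def2-SVP moves the barrier, counted from the reactant at its lowest located minimum, by 0.8 kcal/mol: the two values count as about the same (this shift includes the effect of dropping the dispersion correction); both barriers are in electronic energy in the gas phase. The next change is of functional and basis set at once. Set against B3LYP-D3(BJ)/def2-SVP, PBE0-D3(BJ)/def2-TZVP//B3LYP-D3(BJ)/def2-SVP moves the barrier, counted from the reactant at its lowest located minimum, by 0.7 kcal/mol: the two values count as about the same; both barriers are in electronic energy in the gas phase. Two further levels remain. Set against B3LYP-D3(BJ)/def2-SVP, ωB97X-D/def2-TZVP//B3LYP-D3(BJ)/def2-SVP raises the barrier, counted from the reactant at its lowest located minimum, by 2.6 kcal/mol; both barriers are in electronic energy in the gas phase. And the last of them: set against B3LYP-D3(BJ)/def2-SVP, ωB97M-V/def2-TZVP//B3LYP-D3(BJ)/def2-SVP raises the barrier, counted from the reactant at its lowest located minimum, by 3.2 kcal/mol; both barriers are in electronic energy in the gas phase.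

Now the barriers themselves, taken in the same order. The hydrogen's passage from C10 to C3 comes out as a 10.8 kcal/mol barrier at B3LYP-D3(BJ)/def2-SVP in the gas phase, in electronic energy, above the reactant at its lowest located minimum. Taking the dispersion term out leaves an 11.3 kcal/mol barrier at B3LYP/def2-SVP//B3LYP-D3(BJ)/def2-SVP in the gas phase, in electronic energy, above the reactant at its lowest located minimum. The swap of basis set gives an 11.6 kcal/mol barrier at B3LYP/6-31G(d)//B3LYP-D3(BJ)/def2-SVP in the gas phase, in electronic energy, above the reactant at its lowest located minimum. Next stands a 10.1 kcal/mol barrier at PBE0-D3(BJ)/def2-TZVP//B3LYP-D3(BJ)/def2-SVP in the gas phase, in electronic energy, above the reactant at its lowest located minimum. Then the calculation has a 13.4 kcal/mol barrier at ωB97X-D/def2-TZVP//B3LYP-D3(BJ)/def2-SVP in the gas phase, in electronic energy, above the reactant at its lowest located minimum. The final level gives a 14.0 kcal/mol barrier at ωB97M-V/def2-TZVP//B3LYP-D3(BJ)/def2-SVP in the gas phase, in electronic energy, above the reactant at its lowest located minimum.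

How much energy does the step release once the product stands? The geometry's own level puts the product against the reactant with a reaction energy of -18.7 kcal/mol at B3LYP-D3(BJ)/def2-SVP in the gas phase, in electronic energy, between the reactant and the product, each at its lowest located minimum. Taking the dispersion term out leaves a reaction energy of -18.3 kcal/mol at B3LYP/def2-SVP//B3LYP-D3(BJ)/def2-SVP in the gas phase, in electronic energy, between the reactant and the product, each at its lowest located minimum. The swap of basis set gives a reaction energy of -20.1 kcal/mol at B3LYP/6-31G(d)//B3LYP-D3(BJ)/def2-SVP in the gas phase, in electronic energy, between the reactant and the product, each at its lowest located minimum. Next stands a reaction energy of -19.7 kcal/mol at PBE0-D3(BJ)/def2-TZVP//B3LYP-D3(BJ)/def2-SVP in the gas phase, in electronic energy, between the reactant and the product, each at its lowest located minimum. Then comes a reaction energy of -21.2 kcal/mol at ωB97X-D/def2-TZVP//B3LYP-D3(BJ)/def2-SVP in the gas phase, in electronic energy, between the reactant and the product, each at its lowest located minimum. The final level closes the set with a reaction energy of -23.3 kcal/mol at ωB97M-V/def2-TZVP//B3LYP-D3(BJ)/def2-SVP in the gas phase, in electronic energy, between the reactant and the product, each at its lowest located minimum.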